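Question: for the step `C=[C:3]([CH:2]=O)[C@@H:9](C)[NH2:5]>>C=[C:3]=[CH:9]C.O=[CH:2][NH2:5]`, what would a reader of the bare structures forecast for the transition state and the barrier, and what does the calculation give?

On seeing the structures, the forecaster thought of a formyl shift from carbon to nitrogen joined with an elimination. The forecaster pictured all of this in a puckered ring of four heavy atoms. It reasoned that the carbonyl group would make the formyl carbon open to attack by the amine nitrogen, so that the new bond to nitrogen should be largely made at the saddle point though stretched beyond a normal single bond. The forecaster expected the bond between the formyl carbon and the vinylic carbon to be well stretched there. It reasoned that the amide product would be stabilised by its nitrogen lone pair, but that this gain would come only after the cost of breaking two bonds was paid. The forecaster judged a four-membered cyclic arrangement to be geometrically and electronically unfavourable, and it therefore expected a high barrier. Bond making and bond breaking should be roughly in balance, the forecaster thought, and so the transition state was expected to be central.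

Now the structures as drawn. The reactant `C=[C:3]([CH:2]=O)[C@@H:9](C)[NH2:5]` carries on C3 a methylene group, the formyl carbon C2 and the carbon C9, and C9 bears a methyl group and the amine nitrogen N5. The products are `C=[C:3]=[CH:9]C` and `O=[CH:2][NH2:5]`. Between these pictures N5-C2 forms, C3-C2 breaks and C9-N5 breaks, while C9-C3 rises to a double bond. The reacting atoms C2, C3, C9 and N5 make up a ring of four atoms at the transition state.

For the geometry of that ring, the calculation gives lengths of 1.53 Å for N5-C2 and 1.69 Å for C3-C2 and 2.19 Å for C9-N5 at the transition state. A word on the electronic measures that come next: charges are IAO charges and bond orders are Wiberg bond orders in the IAO basis, at B3LYP-D3(BJ)/def2-SVP on the data set's geometries. The calculation finds N5-C2 with a bond order of 0.85 at the transition state and C3-C2 with a bond order of 0.67. For the two breaking bonds, the bond order of C3-C2 at the transition state, 0.67, is larger than that of C9-N5, 0.33. The bond between the two carbons that stay joined appears as C9-C3 with a bond order of 1.24 at the transition state. On how far each changing bond has come: N5-C2 has made 68% of its change in bond order, and C3-C2 has made 37% of its change in bond order. For the carbon-nitrogen bond that is given up, C9-N5 has made 67% of its change in bond order. Setting the bonds side by side in this one picture, at the transition state, C3-C2 is less advanced than N5-C2, and at the transition state, C9-N5 is further along than C3-C2. As an overall measure, on average the three forming and breaking bonds stand at 57% of their change in bond order at the transition state. The charges in the ring are given as C2 with a charge of 0.27 e and N5 with a charge of -0.51 e. The two carbons of the coming allene show C3 with a charge of -0.06 e and C9 with a charge of 0.04 e.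

The question of height remains, and it needs a convention: barriers are counted from the reactant as the data set optimised it on its own; unless something else is named they are given in electronic energy, in the gas phase, at B3LYP-D3/TZVP. The saddle point and the energies, at B3LYP-D3/TZVP, come from the RGD1 data set, which assigned the saddle point to this reaction with a trained classifier and reports no path followed from it at a DFT level; ours, on the data set's geometries, are the bond orders and charges, at B3LYP-D3(BJ)/def2-SVP. For the forward direction the calculation gives a barrier of 65.5 kcal/mol in electronic energy at B3LYP-D3/TZVP in the gas phase (above the reactant as the data set optimised it on its own). The balance of the two sides is a reaction energy in electronic energy at B3LYP-D3/TZVP in the gas phase (between the molecules of the two sides, each as the data set optimised it on its own) that comes to 14.0 kcal/mol. For the back reaction the calculation gives a 51.5 kcal/mol reverse barrier in electronic energy at B3LYP-D3/TZVP in the gas phase (above the separate products, each as the data set optimised it on its own).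

The verdicts, item by item. On the new bond to nitrogen: the blind forecast of 1.70 Å for N5-C2 at the transition state was 0.17 Å too long. On the carbon-carbon bond that is given up: the forecast of 2.05 Å for C3-C2 was 0.36 Å too long. On the position of the saddle point: the blind forecast that the transition state would be central holds: this is a central transition state. On the height: the blind forecast of 56.0 kcal/mol for the barrier in electronic energy at B3LYP-D3/TZVP in the gas phase (above the reactant as the data set optimised it on its own) was 9.5 kcal/mol too low.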